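What barrier does this step have in two kinds of calculation, where does that place it in its class, and what is to be allowed for on a next step of the class? In `[N-:5]=[N+:1]=[O:4].C/[CH:8]=[CH:7]/CC#N>>C[C@@H:8]1[O:4][N:1]=[N:5][C@H:7]1CC#N`, C8 of the alkene carries a methyl group and C7 a methylene group that bears the cyano group, with one hydrogen on each of these two carbons and the two groups trans across the double bond. In nitrous oxide, N1 is the central atom with the formal positive charge; its neighbours are O4 at one end and N5, with the formal negative charge, at the other. The step drawn here, read from left to right, is a 1,3-dipolar cycloaddition of nitrous oxide to an alkene. Two bonds form: O4-C8 and N5-C7. C8-C7 drops to a single bond, and O4-N1 drops to a single bond. The product is a five-membered ring of C8, O4, N1, N5 and C7, with a double bond between N1 and N5 and no formal charges. C8 now bears the methyl group, a hydrogen and O4; C7 bears the methylene group, a hydrogen and N5. Gas phase, electronic energies, barriers from the separated molecules; the geometries come from B3LYP-D3(BJ)/def2-SVP. 32.3 kcal/mol at M06-2X/def2-TZVP, 29.3 kcal/mol at ωB97M-V/def2-TZVP: this step's barrier moves by -3.0 kcal/mol between the two. In its class, 284 steps computed alike, the same change comes to -2.9 kcal/mol in the median and to between -3.3 kcal/mol and -2.6 kcal/mol in eight of ten: this step lies inside that span. The barrier at ωB97M-V/def2-TZVP of a next step computed alike is estimated by its barrier at M06-2X/def2-TZVP with the class's median added, give or take 0.4 kcal/mol: no fewer than eight of ten counted steps lay within the allowance. Left as it stands, this step's 32.3 kcal/mol at M06-2X/def2-TZVP lies 3.0 kcal/mol from its barrier at ωB97M-V/def2-TZVP; the median puts the sum at 29.4 kcal/mol, a distance of 0.1 kcal/mol: within the allowance. This step belongs to the 284 steps counted.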